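Student: How close can somebody come to the transition state of this ring closure from the drawn structures alone?

Tutor: Let us begin with what the forecaster could see, and what was hidden. It had the drawn molecules, the bonds that change, the level of theory and the medium. It had no energy, no distance and no bond order from the calculation. The whole reaction is `C=C[C:8](C(=O)OC)=[N+:3]=[N-:6].FC(F)(F)[C:4]#[CH:1]>>C=C[C@@:8]1(C(=O)OC)[N:3]=[N:6][CH:1]=[C:4]1C(F)(F)F`. To give the two molecules their names, partner A is `C=C[C:8](=[N+:3]=[N-:6])C(=O)OC`, which bears N3, N6 and C8, and partner B is `[CH:1]#[C:4]C(F)(F)F`, which bears C1 and C4. Read the drawing with me. C8 carries a vinyl group, a methyl ester group and the diazo nitrogens N3 and N6. C4 carries the trifluoromethyl group, and C1 is the alkyne carbon that bears a hydrogen. C8-C4 forms and N6-C1 forms, so a ring closes, and in the drawn product that ring has five atoms.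

Now the reasoning from those drawings. The forecaster reasoned that C8 is the nucleophilic end of the diazo unit. It thought that the ester and vinyl groups spread this charge out, and that the diazo compound should therefore react less readily than a simple one. The forecaster argued that the trifluoromethyl group pulls electrons from the alkyne and should make it a good partner. The forecaster judged that these two effects roughly cancel, and from that it guessed its barrier. On the geometry, the forecaster expected the carbon-carbon contact to be the tighter of the two. It reasoned that the terminal nitrogen is the weaker donor, and that the carbon-nitrogen contact should therefore stay wider. The forecaster thought that the three substituents on C8 would stretch the carbon-carbon contact somewhat. The forecaster concluded that the saddle point would come early, since it expected both contacts to be much longer than finished bonds and the reaction to release much energy.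

Then comes the calculation, taken one item at a time. The optimised saddle point has a ring of five reacting atoms, and in it we find a C8-C4 distance of 2.29 Å at the transition state. For this carbon-carbon contact, the forecast of 2.30 Å for C8-C4 is 0.01 Å longer than the calculated value and counts as a hit. The other closing contact shows an N6-C1 distance of 2.15 Å. The forecast of 2.55 Å for N6-C1 is 0.40 Å longer than the calculated value. The guess that the carbon-carbon contact would be the tighter of the two does not hold.

How far have the two bonds come at that point? A convention is needed here: by bond order is meant the Wiberg bond order in the IAO basis, by charge the IAO charge, at B3LYP-D3(BJ)/def2-SVP. With that settled, C8-C4 has made 28% of its change in bond order at the transition state, and N6-C1 has made 30% of its change in bond order. As to the position of the saddle point on the path, the blind forecast that the transition state would be early holds: this is an early transition state.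

What remains is the height of the climb. For the energies, the level is ωB97M-V/def2-TZVP//B3LYP-D3(BJ)/def2-SVP in the gas phase and the energies are given in electronic energy, unless something else is named; a barrier is counted from the separated molecules. The computed climb comes out as a barrier of 16.8 kcal/mol in electronic energy above the separated molecules at ωB97M-V/def2-TZVP//B3LYP-D3(BJ)/def2-SVP in the gas phase. Set against that number, the blind forecast of 16.0 kcal/mol for the barrier in electronic energy above the separated molecules at ωB97M-V/def2-TZVP//B3LYP-D3(BJ)/def2-SVP in the gas phase lies 0.8 kcal/mol under the calculated value and counts as a hit.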